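Notes to self on one step, starting from the drawing: `F[c:8]1nc[cH:5][n:6][n:4]1.C[Si](C)(C)C[C:7]#[CH:3]>>C[Si](C)(C)C[c:7]1[c:8](F)nc[cH:5][cH:3]1.[N:6]#[N:4]`. On the ring, fluorine sits directly on C8, and C8 is bonded to N4. N4 is bonded to N6, and N6 to C5, which carries one hydrogen. In the six-membered ring, then, the two adjacent nitrogens stand between the carbons that react. On the other molecule, C3 is the alkyne end that carries a hydrogen, and C7 carries the methylene group with the trimethylsilyl group on it. Partner A is `F[c:8]1nc[cH:5][n:6][n:4]1`, which bears N4, C5, N6 and C8, and partner B is `[CH:3]#[C:7]C[Si](C)(C)C`, which bears C3 and C7. The step drawn here, read from left to right, is a Diels-Alder reaction of a triazine or pyridazine with an alkyne in which dinitrogen leaves in the same kinetic step. From the saddle point the path followed at this level leads down to the aromatic ring and dinitrogen and passes the bicyclic adduct's geometry without stopping at a minimum.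

Bookkeeping: C8-C7 and C5-C3 are the new bonds, C8-N4 and N6-C5 are the ones lost, N4 and N6 end up in dinitrogen, and fluorine stays on C8. Open questions for the transition state: How long are these four bonds there? How far has each one come? Which partner hands over charge? And how high is the climb?

Take the new bonds: C5-C3 at the transition state, 2.06 Å, is shorter than C8-C7, 2.28 Å. Now the ring bonds that must break. The path opens with C8-N4 at 1.32 Å at the reactant end of the path and N6-C5 at 1.33 Å. C8-N4 at the transition state, 1.37 Å, and N6-C5, 1.39 Å, are about the same.

On to progress. Charges are IAO charges and bond orders are Wiberg bond orders in the IAO basis, at B3LYP-D3(BJ)/def2-SVP. Taking the new bonds, C8-C7 has made 21% of its change in bond order at the transition state, and C5-C3 has made 28% of its change in bond order. On the ring side, C8-N4 has made 13% of its change in bond order, and N6-C5 has made 17% of its change in bond order. Along the path C8-N4 lags behind C5-C3, and along the path N6-C5 and C8-N4 change together. The four forming and breaking bonds have made 20% of their change in bond order on average at the transition state, with a synchronicity of 0.84 at the transition state. Where between the two ends does the saddle point lie? The transition state is early, and the path runs in two stages through a single transition state, with no minimum between them.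

Now the charge question, beginning with the frontier orbitals: the gap from the HOMO of partner B to the LUMO of partner A at B3LYP-D3(BJ)/def2-SVP, 4.1 eV, is smaller than the gap from the HOMO of partner A to the LUMO of partner B at B3LYP-D3(BJ)/def2-SVP, 8.1 eV. As for the charge itself, partner B has given up 0.09 e of charge at the transition state.

Last, the energies. The setting, unless another is named: electronic energy, M06-2X/def2-TZVP//B3LYP-D3(BJ)/def2-SVP, the gas phase, with a barrier measured from the complex of the two partners. The calculation gives a barrier that comes to 26.9 kcal/mol above the complex of the two partners, in electronic energy at M06-2X/def2-TZVP//B3LYP-D3(BJ)/def2-SVP in the gas phase. Where does the step end? In the calculation it ends with a -97.4 kcal/mol reaction energy between the minima at the two ends of the path, in electronic energy at M06-2X/def2-TZVP//B3LYP-D3(BJ)/def2-SVP in the gas phase.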